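`c1ccc([N-:4][N+:7]#[CH:9])cc1.COC[C:6]#[CH:3]`

Which carbon of the triple bond ends up bonded to N4, the one with the side chain or the one with the hydrogen?

Start with the partners. `c1ccc([N-:4][N+:7]#[CH:9])cc1` has a phenyl ring on N4, a formal negative charge on that nitrogen, a formal positive charge on N7, and a triple bond from N7 to C9, which bears one hydrogen. `COC[C:6]#[CH:3]` has its triple bond between C6 and C3: C6 carries the methoxymethyl group, and C3 carries a hydrogen. The end atoms N4 and C9 have to meet C6 and C3, and that can happen in two ways.

The substituted carbon at nitrogen path is drawn `c1ccc([N-:4][N+:7]#[CH:9])cc1.COC[C:6]#[CH:3]>>COC[c:6]1[n:4](-c2ccccc2)[n:7][cH:9][cH:3]1`: C9-C3 forms, N4-C6 forms, and the product is `COCc1ccnn1-c1ccccc1`, with the methoxymethyl group on the ring carbon bonded to the phenyl-bearing nitrogen. The substituted carbon at carbon path is drawn `c1ccc([N-:4][N+:7]#[CH:9])cc1.COC[C:6]#[CH:3]>>COC[c:6]1[cH:9][n:7][n:4](-c2ccccc2)[cH:3]1`: C9-C6 forms, N4-C3 forms, and the product is `COC[c:6]1[cH:9][n:7][n:4](-c2ccccc2)[cH:3]1`, with the methoxymethyl group on the ring carbon flanked by two ring carbons. Each product has a five-membered ring of C3, C6, C9, N4 and N7. The two paths share their starting molecules and part over one thing: which alkyne carbon goes to which end.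

The drawings give the bonds and stop there. What has to be known now? How far have the new bonds come at each saddle point, how high does each path go, and what sets the two saddle points apart?

Begin with the geometry, and with the terms used for it. Charges are IAO charges and bond orders are Wiberg bond orders in the IAO basis, at B3LYP-D3(BJ)/def2-SVP. One optimised structure has C9-C3 at 2.27 Å and N4-C6 at 2.57 Å at the transition state of the substituted carbon at nitrogen path. Its rival has C9-C6 at 2.31 Å and N4-C3 at 2.44 Å at the transition state of the substituted carbon at carbon path.

Distances alone give no heights, so the energies come next. Unless something else is named, barriers are counted from the separated molecules and given in electronic energy, in the gas phase, at ωB97M-V/def2-TZVP//B3LYP-D3(BJ)/def2-SVP. How high is each path, then? Set side by side, from the substituted carbon at nitrogen path to the substituted carbon at carbon path the barrier in electronic energy above the separated molecules at ωB97M-V/def2-TZVP//B3LYP-D3(BJ)/def2-SVP in the gas phase goes up by 1.6 kcal/mol, from 6.4 kcal/mol to 8.0 kcal/mol. On the choice between the two, the substituted carbon at nitrogen path is favoured over the substituted carbon at carbon path, of the paths computed.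

A careful reader now asks what differs at the two saddle points. Where do they stand along their paths? In the calculation, the transition state is early in both paths. And on the substituted carbon at carbon path, how do the two new bonds stand against each other? Here C9-C6 and N4-C3 are about equally far along at the transition state of the substituted carbon at carbon path.

Next, the charges, atom by atom. What does the phenyl-bearing nitrogen carry on each path? The calculation finds that the charge on N4 at the transition state of the substituted carbon at carbon path, -0.18 e, is more positive than that at the transition state of the substituted carbon at nitrogen path, -0.21 e. And the alkyne carbons? One saddle point carries a charge of -0.03 e on C6 at the transition state of the substituted carbon at nitrogen path and a charge of -0.24 e on C3. The other carries a charge of -0.07 e on C6 at the transition state of the substituted carbon at carbon path and a charge of -0.21 e on C3. The remaining reacting carbon shows a charge of -0.12 e on C9 at the transition state of the substituted carbon at nitrogen path, and on the rival path it shows a charge of -0.14 e on C9 at the transition state of the substituted carbon at carbon path.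

The two products are isomers that differ in the place of the methoxymethyl group on the ring. What do their energies say? For the two sides of each reaction, the reaction energy in electronic energy between the separate, relaxed molecules of the two sides at ωB97M-V/def2-TZVP//B3LYP-D3(BJ)/def2-SVP in the gas phase on the substituted carbon at nitrogen path, -112.1 kcal/mol, is lower than that on the substituted carbon at carbon path, -110.5 kcal/mol.

A last question: how do the barriers look at the geometry's own level? There, the barrier in electronic energy above the separated molecules at B3LYP-D3(BJ)/def2-SVP in the gas phase on the substituted carbon at carbon path, 4.6 kcal/mol, is higher than that on the substituted carbon at nitrogen path, 2.9 kcal/mol.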